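What happens to this cyanate when it reacts, and how high is the barrier?

Let us start from the drawing: `Clc1cccc([C@H:2]([CH:9]=[CH2:7])[O:4][C:8]#[N:3])c1>>Clc1cccc(/[CH:2]=[CH:9]/[CH2:7][N:3]=[C:8]=[O:4])c1`.

Take the left side. C2 carries one hydrogen, a chlorophenyl ring with its chlorine meta to the point of attachment, a vinyl group made of C9 and C7, and O4. O4 is bonded to C8, and C8 is joined to N3 by a triple bond, which makes the group on oxygen a cyano group. C7 is the methylene end of the vinyl group, and it carries no heteroatom on this side of the arrow.

Now walk along the chain from one end: N3, C8, O4, C2, C9, C7. Both ends of that chain belong to multiple bonds, N3 to the triple bond and C7 to the double bond.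

Take the right side. N3 is bonded to C7, which is now a methylene carbon between C9 and nitrogen. C8 stands between N3 and O4 with a double bond to each, and this is the isocyanate group. C2 and C9 are joined by a double bond, drawn trans, and the chlorophenyl ring is still on C2. O4 has lost its link to C2.

The drawing therefore asks for one new bond, N3-C7, and one broken bond, O4-C2, while the bonds between them change order. At the saddle point the reacting atoms form a ring of six atoms: N3, C8, O4, C2, C9 and C7. The drawing also marks C2 as a stereocentre on the left, and on the right C2 is an alkene carbon with no such mark.

Each number in a solvent rests on single points at the gas-phase geometries, in electronic energy at B3LYP-D3(BJ)/def2-SVP, and is set against the gas phase; the barrier is counted from the minimum at the reactant end of the path; up to 0.5 kcal/mol counts as about the same.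

In the calculation this shift of the cyanate has a barrier of 9.7 kcal/mol in the gas phase.

The chlorine and the ring carbons keep their bonds on both sides of the arrow.

With the conductor-like model, acetonitrile lowers the barrier by 3.3 kcal/mol; toluene lowers it by 1.7 kcal/mol.

With SMD, acetonitrile lowers the barrier by 4.0 kcal/mol; toluene lowers it by 2.2 kcal/mol.

Between the conductor-like model and SMD the barrier differs most for acetonitrile: by 0.7 kcal/mol, SMD's being the lower.

By charge is meant the IAO charge.

The labelled atoms are N3, C8 and O4 of the cyanate group and C2, C9 and C7 of the allyl chain: at them N3-C7 forms, O4-C2 breaks, C8-O4 rises to a double bond, C2-C9 rises to a double bond, N3-C8 drops from a triple to a double bond, and C9-C7 drops to a single bond.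

The labelled atoms bear 0.11 e more charge, whatever its sign, at the transition state than at the reactant end of the path.

In every 100 steps computed alike whose labelled atoms bear over 0.10 e more charge, signs aside, at the transition state, acetonitrile in the conductor-like model lowers the barrier in 64, raises it in 15 and leaves it about the same in 21: this step belongs to the 64 with the lower barrier; in SMD acetonitrile lowers this step's barrier.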